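Notes to self on one step. A forecaster working blind could see the structures, the bonds that change, the level and the medium, and it could see no number from the calculation.

The step as drawn: `CO[C:4](=O)[CH-:3]S(C)(=O)=O.Cl[C:2](=[CH2:7])[CH:9]=[O:5]>>CO[C:4](=O)[C@H:3](S(C)(=O)=O)[CH2:7]/[C:2](Cl)=[CH:9]\[O-:5]`. As drawn, from left to right, this step is a conjugate addition to an unsaturated carbonyl compound. Partner A is `CO[C:4](=O)[CH-:3]S(C)(=O)=O`, which bears C3 and C4, and partner B is `[CH2:7]=[C:2](Cl)[CH:9]=[O:5]`, which bears C2, O5, C7 and C9.

Reading the drawing first. Partner A carries its formal negative charge on C3, which is bonded to one hydrogen, to the ester carbon C4 and to the sulfur of a methylsulfonyl group. Partner B is a chain of three carbons: C7 is a terminal methylene doubly bonded to C2, C2 also bears the chlorine and is singly bonded to C9, and C9 is the aldehyde carbon, doubly bonded to O5. As drawn, C3-C7 forms. C7-C2 drops to a single bond, C2-C9 rises to a double bond and C9-O5 drops to a single bond, and the negative charge ends up on O5.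

The forecaster reasoned that the ester and the methylsulfonyl group would spread the charge on C3. It thought this would make a sluggish carbanion and push the barrier up compared with a simple enolate. The forecaster expected a strongly activated acceptor on the other side. It reasoned that the aldehyde and the chlorine would drain the double bond and that the unsubstituted C7 would be open to attack. The forecaster judged that the product enolate would be less stabilized than the starting carbanion. It concluded that the step would be mildly exothermic or close to thermoneutral, and that this would push the transition state toward the middle of the path. The forecaster assumed that the polar medium would damp the attraction between the anion and the acceptor. The forecaster concluded with a figure for the barrier, a figure for the forming C3-C7 distance of a stabilized carbanion meeting an activated alkene, and a central transition state.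

Now the calculation, starting with the height of the climb. Unless the sentence names something else, read every energy as electronic energy at ωB97M-V/def2-TZVP on geometries from B3LYP-D3(BJ)/ma-def2-SVP (with p functions on hydrogen) in a conductor-like polarizable continuum model of dimethyl sulfoxide and every barrier as measured from the separated molecules; the geometries were optimised in that medium too. The saddle point connecting the two sides has a single imaginary frequency of 211i cm-1. As a cross-check, the calculation offers a barrier of 4.1 kcal/mol at M06-2X/def2-TZVP//B3LYP-D3(BJ)/ma-def2-SVP (with p functions on hydrogen) in a conductor-like polarizable continuum model of dimethyl sulfoxide, in electronic energy, above the separated molecules. The reference value for this step is a barrier of 3.9 kcal/mol at ωB97M-V/def2-TZVP//B3LYP-D3(BJ)/ma-def2-SVP (with p functions on hydrogen) in a conductor-like polarizable continuum model of dimethyl sulfoxide, in electronic energy, above the separated molecules. The blind forecast of 12.0 kcal/mol for the barrier in electronic energy above the separated molecules at ωB97M-V/def2-TZVP//B3LYP-D3(BJ)/ma-def2-SVP (with p functions on hydrogen) in a conductor-like polarizable continuum model of dimethyl sulfoxide was 8.1 kcal/mol too high.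

Over the whole step there is a -19.4 kcal/mol reaction energy at ωB97M-V/def2-TZVP//B3LYP-D3(BJ)/ma-def2-SVP (with p functions on hydrogen) in a conductor-like polarizable continuum model of dimethyl sulfoxide, in electronic energy, between the separate, relaxed molecules of the two sides. At this level and on this measure, the step is more exothermic than the forecaster expected.

What do the two partners bring to the saddle point? Looking at the frontier orbitals of the separate molecules, the gap from the HOMO of partner A to the LUMO of partner B at B3LYP-D3(BJ)/ma-def2-SVP (with p functions on hydrogen), 3.0 eV, is smaller than the gap from the HOMO of partner B to the LUMO of partner A at B3LYP-D3(BJ)/ma-def2-SVP (with p functions on hydrogen), 8.1 eV. Next comes the cost of taking up the saddle-point geometry: the electronic distortion energy of partner B at B3LYP-D3(BJ)/ma-def2-SVP (with p functions on hydrogen) in a conductor-like polarizable continuum model of dimethyl sulfoxide, 7.4 kcal/mol, is larger than that of partner A, 2.1 kcal/mol. Against that cost stands an electronic interaction energy of -11.5 kcal/mol between the two distorted partners at the transition state at B3LYP-D3(BJ)/ma-def2-SVP (with p functions on hydrogen) in a conductor-like polarizable continuum model of dimethyl sulfoxide.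

Now the forming bond. The optimised saddle point has a C3-C7 distance of 2.30 Å at the transition state. The forecast of 2.15 Å for C3-C7 was 0.15 Å too short, which counts as a hit. The finished bond comes in with a C3-C7 distance of 1.55 Å at the product end of the path.

How far have the bonds come? Charges are IAO charges and bond orders are Wiberg bond orders in the IAO basis, at B3LYP-D3(BJ)/ma-def2-SVP (with p functions on hydrogen). The chain of partner B and the new link show C3-C7 with a bond order of 0.32 at the transition state, C7-C2 with a bond order of 1.52 and C2-C9 with a bond order of 1.21. Further out on each side lie C9-O5 with a bond order of 1.65 and C4-C3 with a bond order of 1.18. As for charge, partner A has given up 0.35 e of charge at the transition state. C3-C7 has covered 29% of the way to its product bond order at the transition state. On the position of the saddle point along the path, the blind forecast that the transition state would be central does not hold: the transition state is early.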